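Start by reading the two molecules, `C/[N+:5]([CH2-:6])=[CH:7]/[C:10](C)=O` and `FC(F)C[C:4]#[CH:2]`, the way you would read them on the board. In the first, N5 bears a positive formal charge and a methyl group, and it has a carbon on each side. C6 carries the negative formal charge, has two hydrogens and bears no other group. C7 has one hydrogen and the acetyl group, attached through C10. In the second molecule, C4 and C2 share a triple bond. C2 has a single hydrogen, and C4 carries the difluoroethyl chain.

What can happen when these two meet? Each end of the first molecule can bond to either end of the second, and that gives you a fork. On the path called substituted carbon at substituted carbon, C7-C4 and C6-C2 form: `C/[N+:5]([CH2-:6])=[CH:7]/[C:10](C)=O.FC(F)C[C:4]#[CH:2]>>C[N:5]1[CH2:6][CH:2]=[C:4](CC(F)F)[C@H:7]1[C:10](C)=O`. On the path called substituted carbon at unsubstituted carbon, C7-C2 and C6-C4 form: `C/[N+:5]([CH2-:6])=[CH:7]/[C:10](C)=[O:3].FC(F)C[C:4]#[CH:2]>>C[N:5]1[CH2:6][C:4](CC(F)F)=[CH:2][C@H:7]1[C:10](C)=[O:3]`. Now compare the products. In `C[C:10](=O)[C@@H:7]1[C:4](CC(F)F)=[CH:2][CH2:6][N:5]1C` the chain sits on the ring carbon next to C7, and in `C[C:10](=[O:3])[C@@H:7]1[CH:2]=[C:4](CC(F)F)[CH2:6][N:5]1C` it sits on the ring carbon next to C6. C4-C2 is a double bond in each, and N5-C7 has dropped from a double to a single bond.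

Which pairing should have the lower barrier? Here is what a forecaster expected from the structures alone. The forecaster reasoned that C7 would bring its acetyl group close to the chain on C4 on the substituted carbon at substituted carbon path. It thought that the other path would spread the two groups more evenly. The forecaster argued that C7 would be the more nucleophilic end of the ylide. It reasoned that the difluoroethyl group would polarize the triple bond and that C2 would be the better acceptor end. The forecaster judged that C7 reaching C2 would give the better-matched leading bond. The forecaster expected that the substituted carbon at unsubstituted carbon path would have the lower barrier.

Energies are given in electronic energy at ωB97M-V/def2-TZVP//B3LYP-D3(BJ)/def2-SVP in the gas phase and a barrier is counted from the separated molecules, unless something else is named. The blind forecast that the substituted carbon at unsubstituted carbon path would have the lower barrier does not hold: the barrier in electronic energy above the separated molecules at ωB97M-V/def2-TZVP//B3LYP-D3(BJ)/def2-SVP in the gas phase on the substituted carbon at substituted carbon path, 5.7 kcal/mol, and that on the substituted carbon at unsubstituted carbon path, 5.9 kcal/mol, are about the same.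

How far apart are the two barriers? The barrier in electronic energy above the separated molecules at ωB97M-V/def2-TZVP//B3LYP-D3(BJ)/def2-SVP in the gas phase of the substituted carbon at unsubstituted carbon path and that of the substituted carbon at substituted carbon path lie 0.2 kcal/mol apart, which counts as about the same. The substituted carbon at substituted carbon path and the substituted carbon at unsubstituted carbon path lie too close to name a winner.

What about the two products, measured against the separated starting molecules? The reaction energy in electronic energy between the separate, relaxed molecules of the two sides at ωB97M-V/def2-TZVP//B3LYP-D3(BJ)/def2-SVP in the gas phase on the substituted carbon at substituted carbon path, -72.4 kcal/mol, and that on the substituted carbon at unsubstituted carbon path, -72.1 kcal/mol, are about the same.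

Now you can turn to the saddle points themselves. Bond orders are Wiberg bond orders in the IAO basis and charges are IAO charges, at B3LYP-D3(BJ)/def2-SVP. Where on the path do they lie? The transition state is early in both paths, and in both transition states the acetyl carbonyl group is s-cis to the reacting N5-C7 double bond. How far have the changes gone at these two points? The two paths are about the same in the mean share of their change in bond order that the two forming bonds have made, the charge on C7 and the charge on C6, all at the transition state.

Where, then, do the two saddle points differ? Ask how evenly the two new bonds are being made. The synchronicity at the transition state of the substituted carbon at substituted carbon path, 0.77, is smaller than that at the transition state of the substituted carbon at unsubstituted carbon path, 0.87.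

Next, look at the two alkyne carbons. The calculation places a charge of -0.24 e on C2 at the transition state of the substituted carbon at substituted carbon path, next to a charge of -0.05 e on C4. The other path has a charge of -0.24 e on C2 at the transition state of the substituted carbon at unsubstituted carbon path, next to a charge of -0.07 e on C4.

What does the method of the geometries give for the same two barriers? The barrier in electronic energy above the separated molecules at B3LYP-D3(BJ)/def2-SVP in the gas phase on the substituted carbon at substituted carbon path, 2.2 kcal/mol, and that on the substituted carbon at unsubstituted carbon path, 2.9 kcal/mol, are about the same.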